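What actually takes place between these two molecules in this step: `c1c(O)cccc1-c1nc2c[n:3]cc(c2nc1-c1cccc(O)c1)N.c1([CH2:5][Br:1])ccc(cc1)F>>c1(-c2cccc(c2)O)nc2c(nc1-c1cccc(O)c1)c[n+:3]([CH2:5]c1ccc(F)cc1)cc2N.[Br-:1]`?

Let us begin with the bonds. N3-C5 forms and C5-Br1 breaks, and only those two change. In kind, the step is a halide displacement at carbon by the ring nitrogen of a pyridine-type heteroarene.

Now look at what sits around the reacting atoms. Of the three ring nitrogens in the substrate, N3 is the one that bonds to C5. In the reactant, N3 has two ring carbons as neighbours, each bearing a hydrogen. The amino group stands on the same ring, separated from N3 by one ring carbon. The other of the two fused rings carries two hydroxyphenyl groups on adjacent carbons. C5 is a methylene carbon, bonded to Br1 and to a benzene ring with fluorine para to it. In the product, N3 has a third bond, to C5, and a formal positive charge, and bromide stands apart as an anion.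

That leaves four questions. How long are the two bonds at the transition state? What are their bond orders there? Which partner gives up electrons? How large is the barrier?

Take the geometry as three pictures. One shows a C5-Br1 separation of 1.96 Å at the path's reactant end. Another shows N3-C5 measuring 1.94 Å and C5-Br1 at 2.58 Å in the transition state. The third shows an N3-C5 length of 1.49 Å at the product end of the path.

Now for the bonding itself: GFN2-xTB provided the Wiberg bond orders and the charges. The computation yields a bond order of 0.39 for N3-C5 in the transition structure and a bond order of 0.41 for C5-Br1.

Which partner gives electrons? The substrate has given up charge at the transition state, and the fluorobenzyl bromide has taken up charge at the transition state.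

Last comes the height of the step. For this, counting starts at the two partners' complex, with gas-phase electronic energy, where nothing else is named. The neural network potential OrbMol v2 provided both geometries and energies. For this step the calculation arrives at a barrier that comes to 34.7 kcal/mol. The path began from a single initial conformer. The potential was trained to match ωB97M-V in def2-TZVPD.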